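Start with the ring of six atoms in which the bonds change, and find it in the drawn reaction `c1ccc(-[c:8]2[cH:9][cH:7]o[cH:2]2)cc1.FC(F)(F)[CH:1]=[O:3]>>FC(F)(F)[C@H:1]1[C@H:7]2O[C@H:2]([C:8](c3ccccc3)=[CH:9]2)[O:3]1`. The step drawn here, read from left to right, is a hetero-Diels-Alder reaction of a diene with a heterodienophile. Partner A is `c1ccc(-[c:8]2[cH:9][cH:7]o[cH:2]2)cc1`, which bears C2, C7, C8 and C9, and partner B is `[O:3]=[CH:1]C(F)(F)F`, which bears C1 and O3. Walk round the ring: C7, C9, C8, C2, O3, C1 and back to C7. Two new bonds have to form, C7-C1 and C2-O3. In the same step, C1-O3, C7-C9 and C8-C2 each drop to a single bond, and C9-C8 rises to a double bond.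

What sits on these atoms? The phenyl group stands on C8, next to C2, and the trifluoromethyl group stands on C1. C7 and C2 each carry a hydrogen and are joined through the ring oxygen of partner A. How long are the two new bonds at the transition state, and does each come along at the same pace?

Now go to the transition state, which is exo. The optimised structure has C7-C1 at 1.88 Å and C2-O3 at 2.06 Å at the transition state. Follow them on to the product: C7-C1 measuring 1.57 Å at the product end of the path and C2-O3 measuring 1.46 Å. For the progress of the bonds, charges are IAO charges and bond orders are Wiberg bond orders in the IAO basis, at B3LYP-D3(BJ)/def2-SVP. Which new bond has come further? C7-C1 is further along than C2-O3 at the transition state. C7-C1 has covered 61% of the way to its product bond order at the transition state, and C2-O3 has covered 37% of the way to its product bond order. Where does that put the saddle point between reactant and product? On average the two forming bonds stand at 49% of their change in bond order, and this is a central transition state. The path runs in one stage.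

Which partner gives electrons? Compare the two orbital gaps: the gap from the HOMO of partner A to the LUMO of partner B at B3LYP-D3(BJ)/def2-SVP, 3.8 eV, is smaller than the gap from the HOMO of partner B to the LUMO of partner A at B3LYP-D3(BJ)/def2-SVP, 7.5 eV. Partner A has given up 0.36 e of charge at the transition state, and partner B has taken up 0.36 e of charge at the transition state.

Energies come next, and what follows is electronic energy at PBE0-D3(BJ)/def2-TZVP on geometries from B3LYP-D3(BJ)/def2-SVP in the gas phase, with each barrier counted from the separated molecules, wherever nothing else is named. What does it cost to bend each partner into shape? The electronic distortion energy of partner A at B3LYP-D3(BJ)/def2-SVP in the gas phase, 26.5 kcal/mol, is larger than that of partner B, 19.8 kcal/mol. Set the attraction between the bent partners against that cost: the 26.5 kcal/mol of electronic energy to distort partner A, the 19.8 kcal/mol of electronic energy to distort partner B and the electronic interaction energy of -33.4 kcal/mol between them add up to the barrier of 12.9 kcal/mol in electronic energy above the separated molecules at B3LYP-D3(BJ)/def2-SVP in the gas phase. How high is the barrier, then? The calculation gives a 12.1 kcal/mol barrier at PBE0-D3(BJ)/def2-TZVP//B3LYP-D3(BJ)/def2-SVP in the gas phase, in electronic energy, above the separated molecules. And where does the step end? It ends at a reaction energy of -9.3 kcal/mol at PBE0-D3(BJ)/def2-TZVP//B3LYP-D3(BJ)/def2-SVP in the gas phase, in electronic energy, between the separate, relaxed molecules of the two sides.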